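How close can someone come to the barrier and the transition state of this reaction from the structures alone?

Let us begin with what a forecaster could see and what it could not. It had the two structures, the bonds that change, the level and the medium. It had no number from the calculation: no energy, no length, no bond order. The reaction in front of it is this one: `[N-:2]=[N+:4]=[O:9].CCOC(=O)/[CH:1]=[CH:3]/C>>CCOC(=O)[C@@H:1]1[N:2]=[N:4][O:9][C@H:3]1C`. As drawn, from left to right, this step is a 1,3-dipolar cycloaddition of nitrous oxide to an alkene. Partner A is `[N-:2]=[N+:4]=[O:9]`, which bears N2, N4 and O9, and partner B is `C/[CH:3]=[CH:1]/C(=O)OCC`, which bears C1 and C3.

Read the drawing with me. Partner B carries the ester group on C1 and the methyl group on C3. O9 must bond to C3 and N2 must bond to C1, so two bonds form and a five-membered ring closes, made of C1, N2, N4, O9 and C3. C3-C1 drops to a single bond, and so does O9-N4.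

Now follow the forecaster's reasoning, one question at a time. The forecaster reasoned that partner A would be a reluctant partner. It thought that the oxygen and the central nitrogen would hold the electrons tightly. The forecaster expected that bending the linear partner A into a forming ring would cost a good deal of energy before any bonding was gained. The forecaster concluded that this reluctance would show in the barrier.

The two new bonds were a separate question. The forecaster thought that N2 would be the more nucleophilic end of partner A, probably mistakenly, since in nitrous oxide that end is usually taken to be the oxygen. It mistakenly judged that the ester group would make C1 electrophilic, when in fact the ester makes the far carbon, C3, the electrophilic one, and it expected N2 to reach toward C1. In line with its view of N2, the forecaster reasoned that O9 would be the harder end and less eager to bond. O9-C3 should therefore be the longer of the two distances. The forecaster pictured a central transition state, with two bonds partly formed and partner A already bent.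

Now to the calculation. What follows is electronic energy at ωB97M-V/def2-TZVP on geometries from B3LYP-D3(BJ)/def2-SVP in the gas phase, with each barrier counted from the separated molecules, wherever nothing else is named. Between the two sides of the equation stands a -8.1 kcal/mol reaction energy at ωB97M-V/def2-TZVP//B3LYP-D3(BJ)/def2-SVP in the gas phase, in electronic energy, between the separate, relaxed molecules of the two sides.

What does it cost to bring each partner into its transition-state shape, and what comes back from their contact? The 35.1 kcal/mol of electronic energy to distort partner A, the 9.3 kcal/mol of electronic energy to distort partner B and the electronic interaction energy of -21.1 kcal/mol between them add up to the barrier of 23.3 kcal/mol in electronic energy above the separated molecules at B3LYP-D3(BJ)/def2-SVP in the gas phase.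

How high is the barrier across the methods tried? On the geometries optimised at B3LYP-D3(BJ)/def2-SVP, the saddle point's and those of the minima on both sides, the barrier in electronic energy above the separated molecules in the gas phase comes to 23.3 kcal/mol at B3LYP-D3(BJ)/def2-SVP, 21.1 kcal/mol at B3LYP-D3(BJ)/6-31G(d), 26.5 kcal/mol at B3LYP-D3(BJ)/def2-TZVP, 31.2 kcal/mol at ωB97X-D/def2-TZVP and 27.8 kcal/mol at ωB97M-V/def2-TZVP. The blind forecast of 31.0 kcal/mol for the barrier in electronic energy above the separated molecules at ωB97M-V/def2-TZVP//B3LYP-D3(BJ)/def2-SVP in the gas phase proved 3.2 kcal/mol too high.

Next, the geometry of the saddle point. The optimised transition state has an O9-C3 distance of 2.01 Å at the transition state. The forecast of 2.25 Å for O9-C3 proved 0.24 Å too long. For the other forming bond the structure shows an N2-C1 distance of 2.05 Å. The forecast of 2.10 Å for N2-C1 proved 0.05 Å too long, which counts as a hit. For scale, the calculation gives an O9-C3 distance of 1.45 Å at the product end of the path and an N2-C1 distance of 1.49 Å.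

How far have the bonds come at that point? By bond order is meant the Wiberg bond order in the IAO basis, by charge the IAO charge, at B3LYP-D3(BJ)/def2-SVP. The saddle point carries O9-C3 with a bond order of 0.37 at the transition state and N2-C1 with a bond order of 0.42. Inside the two partners the structure has C3-C1 with a bond order of 1.41, O9-N4 with a bond order of 1.37 and N2-N4 with a bond order of 2.10. The two forming bonds have made 42% of their change in bond order on average. The same structure has a synchronicity of 0.97 at the transition state. Along the path the bonds change in one stage. On the look of the transition state, the blind forecast that the transition state would be central holds: the saddle point is central.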